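`C[C:7]#[N+:1][N-:6]/[CH:5]=[N:4]/c1ccccc1F`

A methyl group sits on C7, and a phenyl group with a fluorine atom on the ring carbon next to its point of attachment sits on N4, in the step `C[C:7]#[N+:1][N-:6]/[CH:5]=[N:4]/c1ccccc1F>>C[c:7]1[n:1][n:6][cH:5][n:4]1-c1ccccc1F`. The step drawn here, read from left to right, is a ring closure of an N-imidoyl nitrile imine to a 4H-1,2,4-triazole. The reactant is an open chain of five atoms, running C7, N1, N6, C5, N4. C7 is joined to N1 by a triple bond. N1 carries the formal positive charge and N6 the formal negative charge. N6 is joined by a single bond to C5, which bears one hydrogen and is double-bonded to N4. The two ends of this chain are C7 and N4, and C7-N4 forms in the step. C7-N1 drops to a double bond, C5-N4 drops to a single bond, and N6-C5 rises to a double bond. The product is a five-membered ring with no formal charges, in which N4 now bears three single bonds: to C7, to C5 and to the aryl group.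

Barriers from the reactant at its lowest located minimum, in electronic energy, in the gas phase, on geometries optimised at B3LYP-D3(BJ)/def2-SVP. From B3LYP-D3(BJ)/def2-SVP to ωB97M-V/def2-TZVP this step's barrier goes from 4.2 kcal/mol to 3.2 kcal/mol: by -1.0 kcal/mol. In its class 65 steps are computed alike, median move -1.1 kcal/mol; between -1.8 kcal/mol and -0.8 kcal/mol fall eight of ten moves: this step lies inside that span. The barrier at ωB97M-V/def2-TZVP of a next step computed alike is estimated by its barrier at B3LYP-D3(BJ)/def2-SVP with the class's median added, give or take 0.7 kcal/mol: it held in eight of ten or more of these steps. Left as they are, this step's two barriers are 1.0 kcal/mol apart; the sum with the median is 3.1 kcal/mol, 0.1 kcal/mol the distance left: within the allowance. The 65 steps counted do not include this step.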